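Which bonds change in the step `Fc1cccc([C@@H:1]([O:7][CH:5]=[CH2:4])[CH:2]=[CH2:6])c1>>Fc1cccc(/[CH:1]=[CH:2]/[CH2:6][CH2:4][CH:5]=[O:7])c1`, and how high is its barrier?

C1 carries one hydrogen, a benzene ring with fluorine in a meta position, the oxygen O7 and a vinyl group made up of C2 and C6. O7 links C1 to a second vinyl group, in which C5 stands directly on the oxygen and C4 is the terminal methylene. The reactant `[CH2:4]=[CH:5][O:7][C@@H:1]([CH:2]=[CH2:6])c1cccc(F)c1` is therefore an allyl vinyl ether, and its reacting atoms lie along one chain: C6, C2, C1, O7, C5, C4. The two ends of that chain are both terminal methylene carbons, and the carbon-oxygen bond from C1 to O7 is the middle bond of the chain.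

The product `[O:7]=[CH:5][CH2:4][CH2:6]/[CH:2]=[CH:1]/c1cccc(F)c1` is an isomer of the reactant, so this is a rearrangement, the Claisen rearrangement. Reading along its new chain, C5 is now an aldehyde carbon doubly bound to O7. C4 and C6 are two methylene groups joined to each other. C2 and C1 share a trans double bond, and the benzene ring with its fluorine stays on C1. C1 is a stereocentre in the reactant, and the product has no stereocentre at all. The chain has thus been joined at its ends and cut at its middle, all in one step. At the saddle point the reacting atoms form a ring of six atoms, and the shape of this ring is a boat.

Each number in a solvent rests on single points at the gas-phase geometries, in electronic energy at B3LYP-D3(BJ)/def2-SVP, and is set against the gas phase; the barrier is counted from the minimum at the reactant end of the path; up to 0.5 kcal/mol counts as about the same.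

The calculation gives a barrier of 26.8 kcal/mol in the gas phase.

In the conductor-like model acetonitrile lowers the barrier by 2.3 kcal/mol and toluene lowers it by 1.2 kcal/mol.

In SMD acetonitrile lowers the barrier by 2.2 kcal/mol and toluene lowers it by 1.3 kcal/mol.

The conductor-like model and SMD lie within 0.5 kcal/mol of each other in the barrier, for each solvent.

By charge is meant the IAO charge.

The labelled atoms are the carbons C1, C2, C4, C5 and C6 and the oxygen O7 of the chain as drawn: C4-C6 forms, O7-C1 breaks, C5-O7 rises to a double bond, C1-C2 rises to a double bond, C4-C5 drops to a single bond and C2-C6 drops to a single bond.

At the transition state the labelled atoms bear about as much charge, signs aside, as at the reactant end of the path.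

Take 100 steps computed alike whose labelled atoms bear about as much charge, signs aside, at the transition state: acetonitrile in the conductor-like model lowers the barrier in 51 of them, leaves it about the same in 33 and raises it in 16; this step is among the 51 with the lower barrier; in SMD acetonitrile lowers this step's barrier.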